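Question: for the ring closure between the azide `COC(=O)[N:3]=[N+:1]=[N-:4]` and the alkyne `C[C:8]#[C:7]C1OCCO1`, what barrier does each of the two possible orientations show, and in what do their transition states differ?

Both paths start from these same two molecules and follow the same plan. The azide is a chain of three nitrogen atoms: N3 carries the ester group, N1 stands in the middle with a formal positive charge, and N4 is the bare end of the chain with a formal negative charge. The alkyne has two carbon atoms joined by a triple bond, C7 and C8. Each path joins the two ends of the nitrogen chain to these two carbon atoms in the same step. Each product is a neutral five-membered ring of three nitrogen atoms and two carbon atoms. The ester group stays on N3 on both paths, and the two substituents of the alkyne stay on their carbon atoms.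

The fork lies in those substituents. C7 carries the dioxolane ring, joined through the ring carbon between its two oxygen atoms, and C8 carries the methyl group. The two ends of the azide differ as well, and that leaves two ways to pair them.

Path 2 is `COC(=O)[N:3]=[N+:1]=[N-:4].C[C:8]#[C:7]C1OCCO1>>COC(=O)[n:3]1[n:1][n:4][c:8](C)[c:7]1C1OCCO1`. Here N3-C7 and N4-C8 form, and N3 ends up next to the carbon with the dioxolane ring. Path 1 is `COC(=O)[N:3]=[N+:1]=[N-:4].C[C:8]#[C:7]C1OCCO1>>COC(=O)[n:3]1[n:1][n:4][c:7](C2OCCO2)[c:8]1C`. Here N3-C8 and N4-C7 form, and N3 ends up next to the carbon with the methyl group. The labels name the same atoms on both paths.

Two questions are open. How far have the new bonds come at each transition state? And how high is each barrier?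

Start with the bonds. By bond order is meant the Wiberg bond order in the IAO basis, at B3LYP-D3(BJ)/def2-SVP. In the one pairing, the ester-bearing nitrogen meets the carbon with the dioxolane ring, and the bare nitrogen end meets the methyl-bearing carbon. N3-C7 has covered 22% of the way to its product bond order at the transition state of path 2, and N4-C8 has covered 24% of the way to its product bond order. In the other pairing, the ester-bearing nitrogen meets the methyl-bearing carbon, and the bare nitrogen end meets the carbon with the dioxolane ring. N3-C8 has covered 18% of the way to its product bond order at the transition state of path 1, and N4-C7 has covered 24% of the way to its product bond order.

Now the barriers. Energies are given in electronic energy at ωB97M-V/def2-TZVP//B3LYP-D3(BJ)/def2-SVP in the gas phase and a barrier is counted from the complex of the two partners, unless something else is named. For the two orientations, the calculation finds that the barrier in electronic energy above the complex of the two partners at ωB97M-V/def2-TZVP//B3LYP-D3(BJ)/def2-SVP in the gas phase on path 2, 26.3 kcal/mol, and that on path 1, 26.0 kcal/mol, are about the same. Put as one gap, the barrier in electronic energy above the complex of the two partners at ωB97M-V/def2-TZVP//B3LYP-D3(BJ)/def2-SVP in the gas phase of path 1 and that of path 2 lie 0.3 kcal/mol apart, which counts as about the same. Can the two be told apart on these barriers? Path 1 and path 2 lie too close to name a winner.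

What, then, separates the two transition states? Where on the path does each one stand? The transition state is early in both paths. How far have the forming bonds come as a pair? The mean share of their change in bond order that the two forming bonds have made at the transition state of path 2, 23%, and that at the transition state of path 1, 21%, are about the same. How evenly do the two new bonds of each path form? The synchronicity at the transition state of path 2, 0.94, is larger than that at the transition state of path 1, 0.86. Looking at the two bonds of path 2 one at a time, N4-C8 and N3-C7 are about equally far along at the transition state of path 2.

The two ends of the paths are different molecules: `COC(=O)n1nnc(C)c1C1OCCO1` on path 2 and `COC(=O)n1nnc(C2OCCO2)c1C` on path 1. Between these, the reaction energy in electronic energy between the minima at the two ends of the path at ωB97M-V/def2-TZVP//B3LYP-D3(BJ)/def2-SVP in the gas phase on path 1, -62.9 kcal/mol, is lower than that on path 2, -59.0 kcal/mol.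

One further pair of barriers comes from the method used for the geometries. Path 2 has a barrier of 21.6 kcal/mol in electronic energy above the complex of the two partners at B3LYP-D3(BJ)/def2-SVP in the gas phase on path 2. Path 1 has a barrier of 22.6 kcal/mol in electronic energy above the complex of the two partners at B3LYP-D3(BJ)/def2-SVP in the gas phase on path 1.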